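`F[C:2](F)(F)[C:7](=[O:8])[N-:3][Br:6]`

Start with what is on the page. The carbonyl carbon C7 carries the trifluoromethyl group through C2 and a double bond to O8. Its remaining neighbour is the nitrogen N3, which bears the negative charge and a bromine, Br6. The whole reaction, as drawn, is `F[C:2](F)(F)[C:7](=[O:8])[N-:3][Br:6]>>F[C:2](F)(F)[N:3]=[C:7]=[O:8].[Br-:6]`. As drawn, from left to right, this step is a Hofmann rearrangement of an N-haloamide anion to an isocyanate and a halide ion.

Reading the two sides against each other, the trifluoromethyl carbon C2 ends up on N3 in place of C7, and the bromine leaves as bromide. So C2-N3 forms, C2-C7 breaks and N3-Br6 breaks: one new bond, two lost. C7-N3 gains double-bond character, which gives the isocyanate on the right. The drawing stops there. How high is the climb, and how far down does the step go?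

Before any numbers, a forecaster looked at the structures alone. The forecaster reasoned that a migrating carbon should bear partial positive character at the saddle point. It reasoned that the three fluorines would pull electron density away from C2 and make it a poor migrant. It expected a strong push from the anionic nitrogen on the other side. It also expected bromide to be an excellent leaving group and the polar continuum to ease the departing charge. Balancing these, the forecaster expected a barrier above that of an alkyl migration yet still within reach. For the energy of the whole step, the forecaster reasoned that a weak nitrogen-bromine bond and a carbon-carbon bond would be traded for two strong bonds, one sigma and one pi, and a well-solvated halide. The step should then run strongly downhill.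

The level is ωB97M-V/def2-TZVP//B3LYP-D3(BJ)/ma-def2-SVP (with p functions on hydrogen) in a conductor-like polarizable continuum model of water and the energies are given in electronic energy, unless something else is named; a barrier is counted from the reactant at its lowest located minimum; the geometries were optimised in that medium too. Now the climb itself. The saddle point stands at a barrier in electronic energy above the reactant at its lowest located minimum at ωB97M-V/def2-TZVP//B3LYP-D3(BJ)/ma-def2-SVP (with p functions on hydrogen) in a conductor-like polarizable continuum model of water that comes to 33.0 kcal/mol. The blind forecast of 31.0 kcal/mol for the barrier in electronic energy above the reactant at its lowest located minimum at ωB97M-V/def2-TZVP//B3LYP-D3(BJ)/ma-def2-SVP (with p functions on hydrogen) in a conductor-like polarizable continuum model of water was 2.0 kcal/mol too low, which counts as a hit. There is a second zero to count from, and there the calculation has a barrier in electronic energy above the minimum at the reactant end of the path at ωB97M-V/def2-TZVP//B3LYP-D3(BJ)/ma-def2-SVP (with p functions on hydrogen) in a conductor-like polarizable continuum model of water that comes to 33.0 kcal/mol.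

How far does the number move when only the level changes? The barrier in electronic energy above the reactant at its lowest located minimum in a conductor-like polarizable continuum model of water, always with the saddle point and the minima on both sides as optimised at B3LYP-D3(BJ)/ma-def2-SVP (with p functions on hydrogen), comes to 29.3 kcal/mol at B3LYP-D3(BJ)/ma-def2-SVP (with p functions on hydrogen), 26.3 kcal/mol at B3LYP-D3(BJ)/def2-TZVP, 32.8 kcal/mol at M06-2X/def2-TZVP and 33.0 kcal/mol at ωB97M-V/def2-TZVP.

That leaves where the step leads. The path ends with a reaction energy of -39.6 kcal/mol in electronic energy between the minima at the two ends of the path at ωB97M-V/def2-TZVP//B3LYP-D3(BJ)/ma-def2-SVP (with p functions on hydrogen) in a conductor-like polarizable continuum model of water. The calculation also shows a reaction energy of -39.6 kcal/mol in electronic energy between the minima at the two ends of the path at B3LYP-D3(BJ)/ma-def2-SVP (with p functions on hydrogen) in a conductor-like polarizable continuum model of water. It adds a reaction energy of -37.0 kcal/mol in electronic energy between the separate, relaxed molecules of the two sides at ωB97M-V/def2-TZVP//B3LYP-D3(BJ)/ma-def2-SVP (with p functions on hydrogen) in a conductor-like polarizable continuum model of water. The blind forecast of -38.0 kcal/mol for the reaction energy in electronic energy between the separate, relaxed molecules of the two sides at ωB97M-V/def2-TZVP//B3LYP-D3(BJ)/ma-def2-SVP (with p functions on hydrogen) in a conductor-like polarizable continuum model of water was 1.0 kcal/mol too low, which counts as a hit.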